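The forecaster could see the structures, the bonds that change, the level and the medium, and it could see no number of the calculation. The structures are these: `C[N:2]([Cl:1])[B-:7]1([c:6]2ccc([N+](=O)[O-])cc2)OCCO1>>C[N:2]([B:7]1OCCO1)[c:6]1ccc([N+](=O)[O-])cc1.[Cl-:1]`.

The step drawn here, read from left to right, is a shift of carbon from boron to nitrogen with loss of chloride.

What do the drawn structures say? On the left, B7 has four neighbours and bears the formal negative charge. These neighbours are the aryl carbon C6, the nitrogen N2 and the two oxygens of a ring. That ring has five members: B7, two oxygens and two carbons. N2 carries a methyl group and Cl1, and the aryl ring bears a nitro group para to C6. On the right, N2 bears the methyl group, the aryl ring and B7. B7 now has three neighbours, N2 and the two oxygens, and no formal charge. Chloride stands free. The methyl group stays on N2 and the five-membered ring stays on B7 on both sides. In the same step, C6-N2 forms, C6-B7 breaks and N2-Cl1 breaks.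

What could be reasoned from this alone? The forecaster reasoned that the negatively charged boron would be a good donor of its aryl ligand. It expected the para nitro group to make the ring a reluctant migrating partner. The forecaster argued that C6 would have to build up positive character in a bridging transition state and that the nitro group would resist it. That resistance should raise the barrier. The forecaster judged that the barrier would come from a balance between the intrinsic ease of such shifts and that deactivation. At the transition state the forecaster expected C6-N2 to be clearly forming and still short of a finished single bond. It expected N2-Cl1 to be clearly stretched. The forecaster concluded that the saddle would be central.

How high is the climb? Unless something else is named, barriers are counted from the minimum at the reactant end of the path and given in electronic energy, in a conductor-like polarizable continuum model of tetrahydrofuran, at ωB97M-V/def2-TZVP//B3LYP-D3(BJ)/ma-def2-SVP (with p functions on hydrogen); the geometries were optimised in that medium too. The calculation gives a 23.3 kcal/mol barrier at ωB97M-V/def2-TZVP//B3LYP-D3(BJ)/ma-def2-SVP (with p functions on hydrogen) in a conductor-like polarizable continuum model of tetrahydrofuran, in electronic energy, above the minimum at the reactant end of the path. The blind forecast of 20.0 kcal/mol for the barrier in electronic energy above the minimum at the reactant end of the path at ωB97M-V/def2-TZVP//B3LYP-D3(BJ)/ma-def2-SVP (with p functions on hydrogen) in a conductor-like polarizable continuum model of tetrahydrofuran was 3.3 kcal/mol too low.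

And the step as a whole? Across it the calculation arrives at a reaction energy of -66.6 kcal/mol at ωB97M-V/def2-TZVP//B3LYP-D3(BJ)/ma-def2-SVP (with p functions on hydrogen) in a conductor-like polarizable continuum model of tetrahydrofuran, in electronic energy, between the minima at the two ends of the path.

What moves at the saddle point? The optimised structure has a single imaginary frequency of 408i cm-1. Of the stretching of the three forming and breaking bonds in the imaginary mode, N2-Cl1 makes up 47%, and of the stretching of the three forming and breaking bonds in the imaginary mode, C6-N2 makes up 41%.

How long is the forming bond? The path ends with a C6-N2 distance of 1.38 Å at the product end of the path, and the saddle point has a C6-N2 distance of 2.16 Å at the transition state. The forecast of 2.05 Å for C6-N2 was 0.11 Å too short, which counts as a hit.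

What of the bond to chlorine? The path starts from an N2-Cl1 distance of 1.81 Å at the reactant end of the path, and the saddle point has an N2-Cl1 distance of 2.42 Å at the transition state. The forecast of 2.25 Å for N2-Cl1 was 0.17 Å too short.

The bond to boron remains. Here the path starts from a C6-B7 distance of 1.64 Å at the reactant end of the path, and the saddle point has a C6-B7 distance of 1.76 Å at the transition state.

Where does the charge go? The bond orders are of Wiberg's kind, in the IAO basis and the charges are IAO charges, at B3LYP-D3(BJ)/ma-def2-SVP (with p functions on hydrogen). Chlorine carries -0.12 e on Cl1 at the reactant end of the path and then -0.65 e on Cl1 at the transition state. The nitrogen carries -0.35 e on N2 at the reactant end of the path and then -0.21 e on N2 at the transition state.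

How far has each bond come at the saddle point? In the computed structure there is a bond order of 0.29 for C6-N2, with a bond order of 0.59 for C6-B7 and a bond order of 0.36 for N2-Cl1. On the forming side, C6-N2 has covered 23% of the way to its product bond order. On the chlorine side, N2-Cl1 has covered 61% of the way to its product bond order, and for the bond to boron, C6-B7 has covered 31% of the way to its product bond order. On average the three forming and breaking bonds stand at 38% of their change in bond order. The saddle point has a synchronicity of 0.71 at the transition state.

That leaves the look of the saddle point. The blind forecast that the transition state would be central does not hold: this is an early transition state.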